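The ring of four atoms in which the bonds change stands at the saddle point of the step `C[CH:9]=[O:5].C=[N:4][C:3](C)(C)C>>C=[N:4][CH:9](C)[O:5][C:3](C)(C)C`; its atoms are C3, N4, C9 and O5. Consider the structures as drawn. The aldehyde `C[CH:9]=[O:5]` has a double bond between C9 and O5, and the imine `C=[N:4][C:3](C)(C)C` has its tert-butyl carbon C3 bonded to N4. In the product `C=[N:4][CH:9](C)[O:5][C:3](C)(C)C`, C3 is bonded to O5, while N4, still doubly bonded to its methylene end, is bonded to C9. N4-C9 forms, C3-O5 forms, C3-N4 breaks, and C9-O5 drops to a single bond. The tert-butyl group has thus passed from nitrogen to oxygen.

The saddle point and the minima on both sides were optimised at B3LYP-D3(BJ)/def2-SVP in the gas phase, and each further level discussed below is a single point on those geometries. What does the barrier come to at the level of the geometry? What do the other levels give on the same structures, and how far does each stand from the level of the geometry?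

One convention applies to the energies: barriers are counted from the separated molecules; unless something else is named they are given in electronic energy, in the gas phase, at B3LYP-D3(BJ)/def2-SVP. For this step the calculation finds a 56.4 kcal/mol barrier in electronic energy above the separated molecules at B3LYP-D3(BJ)/def2-SVP in the gas phase. The first single point gives a 62.7 kcal/mol barrier in electronic energy above the separated molecules at B3LYP/def2-SVP//B3LYP-D3(BJ)/def2-SVP in the gas phase. With both the functional and the basis set changed, the second yields a 65.8 kcal/mol barrier in electronic energy above the separated molecules at M06-2X/def2-TZVP//B3LYP-D3(BJ)/def2-SVP in the gas phase. A third functional on that same basis set brings a 63.8 kcal/mol barrier in electronic energy above the separated molecules at ωB97M-V/def2-TZVP//B3LYP-D3(BJ)/def2-SVP in the gas phase.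

The shifts against the level of the geometry can now be taken in the same order. For the first single point, at B3LYP-D3(BJ)/def2-SVP, in electronic energy, the D3(BJ) dispersion term lowers the barrier, counted from the separated molecules, by 6.3 kcal/mol. The second has its own shift: going from B3LYP-D3(BJ)/def2-SVP to M06-2X/def2-TZVP//B3LYP-D3(BJ)/def2-SVP, in electronic energy in the gas phase, raises the barrier, counted from the separated molecules, by 9.4 kcal/mol. For the third, going from B3LYP-D3(BJ)/def2-SVP to ωB97M-V/def2-TZVP//B3LYP-D3(BJ)/def2-SVP, in electronic energy in the gas phase, raises the barrier, counted from the separated molecules, by 7.4 kcal/mol.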